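Start with what sits at the reacting atoms in `Br[c:1]1[cH:7][cH:4]o[cH:6]1.C1CC[C:3](=[S:9])CC1>>Br[C:1]1=[CH:7][C@H:4]2O[C@@H:6]1[S:9][C:3]21CCCCC1`.

The step drawn here, read from left to right, is a hetero-Diels-Alder reaction of a diene with a thiocarbonyl compound.

The diene is a bromofuran, `Br[c:1]1[cH:7][cH:4]o[cH:6]1`: a five-membered ring of C1, C7, C4, C6 and one oxygen, with bromine on C1. C4 and C6 both flank the ring oxygen, and each carries one hydrogen. C6 is bonded to the bromine-bearing C1; C4 is bonded to C7, which carries hydrogen. The other molecule is cyclohexanethione, `[S:9]=[C:3]1CCCCC1`: sulfur S9 is double-bonded to C3, a ring carbon with two methylene neighbours and no hydrogen.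

On the product side, `Br[C:1]1=[CH:7][C@H:4]2O[C@@H:6]1[S:9][C:3]21CCCCC1`, C4-C3 and C6-S9 are the new bonds. No bond breaks as drawn: C3-S9, C4-C7 and C1-C6 each drop to a single bond, and C7-C1 rises to a double bond. The product is a bicycle: a six-membered ring of C1, C7, C4, C3, S9 and C6, with the oxygen bridging C4 and C6. C3 is now a spiro carbon shared with the cyclohexane ring, and C4 and C6 are drawn as stereocentres.

The energies are electronic, in the gas phase; each reaction energy is taken between the separate, relaxed molecules of the two sides; the two levels differ in how the energy is computed, not in the structures: the geometries are those of B3LYP-D3(BJ)/def2-SVP. For this step the calculation gives a reaction energy of -12.2 kcal/mol at B3LYP-D3(BJ)/def2-SVP and of -15.4 kcal/mol at ωB97M-V/def2-TZVP; that is a shift of -3.2 kcal/mol. Within the class, over 160 counted steps, the same change of level shifts the reaction energy by -3.8 kcal/mol in the median, by -5.9 kcal/mol to -1.6 kcal/mol in eight of ten; this step, one of those counted, lies inside that span. On a further step of the class, its reaction energy at B3LYP-D3(BJ)/def2-SVP less 3.8 kcal/mol stands for the one at ωB97M-V/def2-TZVP, give or take 2.2 kcal/mol, as far as that span reaches from the median; the margin tells how well the one level can stand in for the other in this class, not how accurate either is; a margin of more than half the median (2.2 kcal/mol on 3.8 kcal/mol) leaves the sign of the shift settled in eight cases of ten and its size open between -5.9 kcal/mol and -1.6 kcal/mol: what carries over is which way, not how far. This step by the rule: -12.2 kcal/mol less 3.8 kcal/mol comes to -16.0 kcal/mol, against -15.4 kcal/mol at ωB97M-V/def2-TZVP; the two values lie 0.6 kcal/mol apart, inside the margin; if the 3.8 kcal/mol is left out, the gap comes to 3.2 kcal/mol.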